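Student: What happens, bond by bond, when `[H]/N=C(/N=C\N)C(C)=N` falls apart into two pieces, and how high is the hill?

Tutor: Let us read the drawing with its labels, `[H]/[N:10]=[C:5](/[N:2]=[CH:7]\[NH2:1])[C:3](C)=N`. At one end sits the amino nitrogen N1, which carries H1 and is bonded to C7. C7 is drawn with a double bond to N2, and N2 is bonded to C5. C5 carries an imine nitrogen of its own, N10, and a single bond to C3. C3 bears a methyl group and a second imine nitrogen. The products are `[H]/N=[CH:3]\C` and `[H]/[N:1]=[CH:7]/[N:2]=[C:5]=[NH:10]`. To get there, N1-H1 breaks, C3-H1 forms and C5-C3 breaks. In the drawing N1-C7 rises to a double bond, C7-N2 drops to a single bond, and C5-N2 rises to a double bond, so that C5 ends between two double bonds. Count round from H1 through N1, C7, N2, C5 and C3: six atoms make up the ring at the transition state, and N10 stands outside it.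

A forecaster who saw only these structures pictured a hydrogen shift round that ring with the fragmentation going along with it. The forecaster reasoned that N1 should give up H1 readily, since the electron pair left behind could spread into the neighbouring double bond. It thought that C3 would take the hydrogen easily, because it would remain an ordinary imine carbon. The forecaster argued that cutting a bond between two trigonal carbons should nevertheless be costly, and that the cumulated product would not be much stabilised, so it expected a barrier of the size it thought usual for such fragmentations. The forecaster expected the light hydrogen to move first, so that N1-H1 would change before C5-C3. It expected a transition state midway between the two ends. It also expected a single stage with no resting place on the way.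

Now along the path. Two conventions come first: what follows is electronic energy at B3LYP-D3(BJ)/def2-SVP in the gas phase wherever nothing else is named, with each barrier counted from the minimum at the reactant end of the path. Also, the charges are IAO charges and the bond orders are of Wiberg's kind, in the IAO basis.

Look at the three bonds that form or break at the start of the stretch: at 2% of the stretch of the path in which the bonds change the electronic energy at B3LYP-D3(BJ)/def2-SVP in the gas phase is 31.5 kcal/mol above the minimum at the reactant end of the path, with C3-H1 at 1.94 Å (bond order 0.04), N1-H1 at 1.03 Å (0.86), C5-C3 at 1.83 Å (0.77).

Where is the top? In the calculation, the transition state lies at 45% of the stretch of the path in which the bonds change. The climb to it is a barrier in electronic energy above the minimum at the reactant end of the path at B3LYP-D3(BJ)/def2-SVP in the gas phase that comes to 60.3 kcal/mol. A single-point energy on the same geometry gives a barrier in electronic energy above the minimum at the reactant end of the path at ωB97M-V/def2-TZVP//B3LYP-D3(BJ)/def2-SVP in the gas phase that comes to 65.5 kcal/mol. On the height, the blind forecast of 36.0 kcal/mol for the barrier in electronic energy above the minimum at the reactant end of the path at B3LYP-D3(BJ)/def2-SVP in the gas phase came out 24.3 kcal/mol too low. As for the place of the summit, the blind forecast that the transition state would be central holds: judged by how far the bond changes have come, the transition state is central.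

Which of the bonds goes when? Each bond has its own midpoint: C5-C3 reaches half of its change at 36% of the stretch of the path in which the bonds change, while N1-H1 reaches half of its change at 46% of that stretch. The sequence: the blind forecast that N1-H1 would change before C5-C3 along the path is one that the numbers lean against: they put C5-C3 ahead, though not by enough on every measure for a firm call.

The forecast that the path would run in one stage holds: the path runs in one stage.

What remains is to see where H1 and the two carbons stand at the product end: at 100% of the stretch of the path in which the bonds change the electronic energy at B3LYP-D3(BJ)/def2-SVP in the gas phase is 34.6 kcal/mol above the minimum at the reactant end of the path, with C3-H1 at 1.10 Å (bond order 0.84), N1-H1 at 1.80 Å (0.08), C5-C3 at 2.55 Å (0.03).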